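`Fc1ccccc1[C:6]#[N+:7][S-:2].NC(=O)[CH:3]=[CH2:5]>>NC(=O)[C@@H:3]1[S:2][N:7]=[C:6](c2ccccc2F)[CH2:5]1`

`COC(=O)C[C:6]#[N+:7][S-:2].NC(=O)[CH:3]=[CH2:5]>>COC(=O)C[C:6]1=[N:7][S:2][C@H:3](C(N)=O)[CH2:5]1`

One class holds both reactions shown: taken from left to right as drawn, either one is a 1,3-dipolar cycloaddition of a nitrile sulfide to an alkene.

One swap separates the two drawings: the group on C6, an aromatic ring in the 2-fluorophenyl member and an open chain in the (methoxycarbonyl)methyl member. Left-hand side, both members: a nitrile sulfide, with C6 triple-bonded to N7 and N7 singly bonded to S2, drawn with a positive charge on N7 and a negative charge on S2. Beside it stands one alkene, the same in both members, with the amide group on C3 and a methylene end at C5. Right-hand side, both members: one neutral molecule, a five-membered ring of sulfur, nitrogen and three carbons. Going round the ring: S2, N7, C6, C5, C3. New on the right are C6-C5 and S2-C3, and these close the ring. C5-C3 drops to a single bond. C6-N7 is drawn triple on the left and double on the right. No pair of bonded atoms on the left stands unbonded on the right.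

Now the changed group. On each side it stands directly on C6, one of the atoms whose bonds change. In the 2-fluorophenyl member the atom on C6 is a ring carbon, and the fluorine stands on the ring carbon next to it. In the (methoxycarbonyl)methyl member the atom on C6 is a methylene carbon, and the ester group stands on that methylene, one atom removed from C6.

At neither level is a structure relaxed again: reactants and products stand as optimised at B3LYP-D3(BJ)/def2-SVP; lower means further towards the negative; at 1.0 kcal/mol or less apart, two reaction energies are too close to call; neither the kind of energy nor the medium changes: each number is an electronic reaction energy in the gas phase; either member's reaction energy is a difference between the separate, relaxed molecules of the two sides: right-hand side less left-hand side.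

The 2-fluorophenyl member's reaction energy at M06-2X/def2-TZVP amounts to -47.5 kcal/mol, the (methoxycarbonyl)methyl member's to -48.8 kcal/mol, so that the (methoxycarbonyl)methyl member lies 1.3 kcal/mol lower.

The reaction energies at ωB97M-V/def2-TZVP are -53.8 kcal/mol (the 2-fluorophenyl member) and -55.2 kcal/mol (the (methoxycarbonyl)methyl member); the difference comes to 1.4 kcal/mol, and the lower value belongs to the (methoxycarbonyl)methyl member.

The (methoxycarbonyl)methyl member's reaction energy less the 2-fluorophenyl member's equals the energy of an exchange on paper, in which the (methoxycarbonyl)methyl member's reaction runs forwards and the 2-fluorophenyl member's backwards.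

The step from M06-2X/def2-TZVP to ωB97M-V/def2-TZVP changes the reaction energy of the 2-fluorophenyl member by -6.3 kcal/mol and that of the (methoxycarbonyl)methyl member by -6.4 kcal/mol: the difference goes from -1.3 kcal/mol to -1.4 kcal/mol, a change of 0.1 kcal/mol.

From 621 reactions of this class 1,131 pairs were formed and counted: one reaction energy shifts by 6.0 kcal/mol and a pair's difference by 0.4 kcal/mol (median sizes); in eight pairs out of ten the difference changes by 0.8 kcal/mol at most; 890 pairs can be ranked at M06-2X/def2-TZVP, and at ωB97M-V/def2-TZVP the ranking is unchanged in 823, reversed in none and lost, as too close, in 67; this pair was itself counted.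

For a pair of the class that was not counted, no correction is applied: the difference at M06-2X/def2-TZVP is taken over at ωB97M-V/def2-TZVP, and eight times out of ten that misses by 0.8 kcal/mol or less; the ranking is kept in 823 of 890 ranked pairs; one reaction energy alone shifts by 6.0 kcal/mol in the median, at least double the 0.4 kcal/mol of a difference; the 0.8 kcal/mol reflects how the differences scatter, not how accurate either level is.

In this pair the difference changes by 0.1 kcal/mol, within the rule's 0.8 kcal/mol; at M06-2X/def2-TZVP as at ωB97M-V/def2-TZVP, the lower reaction energy belongs to the (methoxycarbonyl)methyl member.

How often such an estimate holds was counted on some computed cases of the class; for further cases it may hold less often.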